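Before any number, what can the drawing alone be trusted to tell? The step as drawn is `FC(F)(F)C(F)(F)[CH:8]=[CH2:2].Clc1ccc([C:4](=[O:9])[O:5][OH:1])cc1>>FC(F)(F)C(F)(F)[C@H:8]1[CH2:2][O:1]1.Clc1ccc([C:4]([OH:9])=[O:5])cc1`. In the first reactant, C8 is doubly bonded to C2 and carries a pentafluoroethyl group, while C2 is a bare methylene end. In the second reactant, O1 carries H1 and is joined to O5. O5 sits on C4, which also bears the carbonyl oxygen O9 and a benzene ring with chlorine in the para position.

The step drawn here, read from left to right, is an epoxidation of an alkene by a peracid (the Prilezhaev reaction).

What must change? C2-O1 and C8-O1 form, so a three-membered ring closes, and C2-C8 drops to a single bond. O1-O5 breaks. O1-H1 breaks and H1-O9 forms. C4-O9 drops to a single bond, and O5-C4 rises to a double bond.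

The drawing ends there, and two questions stay open. How high is the barrier to all this, and how far does the figure depend on the level that delivers it? The saddle point and the minima on both sides were optimised at B3LYP-D3(BJ)/def2-SVP, and every other level below is a single point on those structures. The level here is B3LYP-D3(BJ)/def2-SVP in the gas phase and the kind of energy electronic energy, save where another is named; a barrier is measured from the separated molecules.

What does the level of the optimisation itself deliver? The calculation finds a barrier in electronic energy above the separated molecules at B3LYP-D3(BJ)/def2-SVP in the gas phase that comes to 16.8 kcal/mol. For the whole step there is a -47.2 kcal/mol reaction energy in electronic energy between the separate, relaxed molecules of the two sides at B3LYP-D3(BJ)/def2-SVP in the gas phase.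

What happens if the functional stays and the basis set is swapped? This single point brings a barrier in electronic energy above the separated molecules at B3LYP-D3(BJ)/6-31G(d)//B3LYP-D3(BJ)/def2-SVP in the gas phase that comes to 14.9 kcal/mol. The overall step comes out as a -45.7 kcal/mol reaction energy in electronic energy between the separate, relaxed molecules of the two sides at B3LYP-D3(BJ)/6-31G(d)//B3LYP-D3(BJ)/def2-SVP in the gas phase. Set against B3LYP-D3(BJ)/def2-SVP, B3LYP-D3(BJ)/6-31G(d)//B3LYP-D3(BJ)/def2-SVP lowers the barrier, counted from the separated molecules, by 1.9 kcal/mol, both in electronic energy in the gas phase.

And if the original basis set stays and the functional is swapped? Now the calculation arrives at a barrier in electronic energy above the separated molecules at PBE0-D3(BJ)/def2-SVP//B3LYP-D3(BJ)/def2-SVP in the gas phase that comes to 19.9 kcal/mol. Beside it stands a -52.7 kcal/mol reaction energy in electronic energy between the separate, relaxed molecules of the two sides at PBE0-D3(BJ)/def2-SVP//B3LYP-D3(BJ)/def2-SVP in the gas phase. Set against B3LYP-D3(BJ)/def2-SVP, PBE0-D3(BJ)/def2-SVP//B3LYP-D3(BJ)/def2-SVP raises the barrier, counted from the separated molecules, by 3.1 kcal/mol, both in electronic energy in the gas phase.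

What does that second functional give with another basis set? The answer is a barrier in electronic energy above the separated molecules at PBE0-D3(BJ)/def2-TZVP//B3LYP-D3(BJ)/def2-SVP in the gas phase that comes to 22.3 kcal/mol. The step as a whole shows a -49.6 kcal/mol reaction energy in electronic energy between the separate, relaxed molecules of the two sides at PBE0-D3(BJ)/def2-TZVP//B3LYP-D3(BJ)/def2-SVP in the gas phase. Set against B3LYP-D3(BJ)/def2-SVP, PBE0-D3(BJ)/def2-TZVP//B3LYP-D3(BJ)/def2-SVP raises the barrier, counted from the separated molecules, by 5.5 kcal/mol, both in electronic energy in the gas phase.

One test remains: that same basis set under a third functional. Here the calculation yields a barrier in electronic energy above the separated molecules at ωB97M-V/def2-TZVP//B3LYP-D3(BJ)/def2-SVP in the gas phase that comes to 28.2 kcal/mol. The overall step stands at a -48.4 kcal/mol reaction energy in electronic energy between the separate, relaxed molecules of the two sides at ωB97M-V/def2-TZVP//B3LYP-D3(BJ)/def2-SVP in the gas phase. Set against B3LYP-D3(BJ)/def2-SVP, ωB97M-V/def2-TZVP//B3LYP-D3(BJ)/def2-SVP raises the barrier, counted from the separated molecules, by 11.4 kcal/mol, both in electronic energy in the gas phase.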